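`O(c1[c:9]c(cc(c1O)OC)C[C@H]([C@H](Cc1ccc(c(OC)c1)O)C)C)C[CH:3]=[CH2:6]`

The bonds to look at are C3-C9 and C6-C3, in this reaction as drawn: `O(c1[c:9]c(cc(c1O)OC)C[C@H]([C@H](Cc1ccc(c(OC)c1)O)C)C)C[CH:3]=[CH2:6]>>c1c(OC)c(O)ccc1C[C@H](C)[C@H](C)Cc1[c:9]2[C@@H:3]([CH2:6])COc2c(O)c(c1)OC`. The change drawn is a closure of a five-membered ring by an aryl radical on an allyl group. C3-C9 is the new bond. C6-C3 drops to a single bond. No bond is drawn as breaking.

Now the neighbours. In the reactant, C9 is the aromatic carbon with the unpaired electron. One ring carbon next to it carries the oxygen of the allyl group, and the other carries the side chain that runs to the second aromatic ring. C3 is the inner carbon of the double bond, tied back through a methylene carbon and that oxygen, and C6 is the outer carbon. In the product, the unpaired electron sits on C6, a methylene carbon outside the new ring.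

A synthetic chemist wants a few plain answers from this drawing. How close are C9 and C3 in the transition state? What has happened to the double bond there? How high is the barrier, and what is the energy balance of the step?

The optimised transition state has C3-C9 at 2.34 Å in the transition structure and a C6-C3 distance of 1.34 Å at the transition state. For comparison, the reactant has C6-C3 at 1.32 Å at the path's start. The product has C3-C9 at 1.53 Å at the path's end and a C6-C3 distance of 1.48 Å at the path's end.

Now for the energies: gas-phase electronic energy is meant, measured from the starting minimum. Both geometries and energies rest on OrbMol v2 (a neural network potential). To bring C9 onto C3, the computation gives a barrier of 2.8 kcal/mol. The balance of the step is a reaction energy of -34.1 kcal/mol between the two end minima. A single starting conformer stands behind the barrier. The potential approximates ωB97M-V in def2-TZVPD.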